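`N#CC[C:2]#[N+:5][S-:4].CC[C:7](C1CC1)=[O:3]>>CC[C@@:7]1(C2CC2)[S:4][N:5]=[C:2](CC#N)[O:3]1`

`C[C:2]#[N+:5][S-:4].CC[C:7](C1CC1)=[O:3]>>CC[C@@:7]1(C2CC2)[S:4][N:5]=[C:2](C)[O:3]1`

One class holds both reactions shown: taken from left to right as drawn, either one is a 1,3-dipolar cycloaddition of a nitrile sulfide to a carbonyl group.

The cyanomethyl member and the methyl member share one ketone, whose carbonyl carbon C7 carries an ethyl group and a cyclopropyl ring and is double-bonded to O3. They also share the nitrile sulfide chain of C2, N5 and S4, with a triple bond between C2 and N5, a positive formal charge on N5 and a negative one on S4. The left-hand side of each member consists of these two separate molecules. The right-hand side of each is a single uncharged molecule containing a five-membered ring of oxygen, sulfur, nitrogen and two carbons. It has two new bonds, C2-O3 and S4-C7. No bond between labelled atoms is gone: C2-N5 is drawn triple on the left and double on the right, and O3-C7 is drawn double on the left and single on the right. C7 is a stereocentre on the right-hand side. The one group that is changed is the substituent on C2, cyanomethyl in the cyanomethyl member and methyl in the methyl member. On both sides it sits directly on C2, an atom whose bonds change. In the cyanomethyl member, the cyano group stands one carbon further off.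

The reaction energies compared are electronic ones, from the single level B3LYP-D3(BJ)/def2-SVP; lower means further towards the negative; at 1.0 kcal/mol or less apart, two reaction energies are too close to call; the structures of reactants and products were optimised once, in the gas phase, and both media use them; either member's reaction energy is a difference between the separate, relaxed molecules of the two sides: right-hand side less left-hand side.

The cyanomethyl member's reaction energy in the gas phase amounts to -35.4 kcal/mol, the methyl member's to -29.2 kcal/mol, so that the cyanomethyl member lies 6.2 kcal/mol lower.

In a conductor-like polarizable continuum model of acetonitrile the reaction energy of the cyanomethyl member is -29.5 kcal/mol and that of the methyl member -22.8 kcal/mol: the cyanomethyl member is lower in reaction energy by 6.7 kcal/mol.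

The difference, the methyl member's reaction energy less the cyanomethyl member's, is what a formal exchange would cost or give: the methyl member's reaction forwards together with the cyanomethyl member's backwards.

The cyanomethyl member's reaction energy shifts by +5.9 kcal/mol between the gas phase and the conductor-like model of acetonitrile; the methyl member's shifts by +6.4 kcal/mol; that takes the difference from +6.2 kcal/mol to +6.7 kcal/mol: a change of 0.5 kcal/mol.

From 36 reactions of this class 38 pairs were formed and counted: 1.6 kcal/mol is the median size of a difference's change, 4.8 kcal/mol that of a reaction energy's shift; in eight pairs out of ten the change is 2.8 kcal/mol or less; a lower member can be named in the gas phase in 31 pairs: in the conductor-like model of acetonitrile the same member is lower in 29, the other in 1, and the call is too close in 1; this pair was itself counted for the class.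

Looking ahead to the next pair of this class, the difference in the gas phase is kept as the estimate in the conductor-like model of acetonitrile, with 2.8 kcal/mol either way covering eight cases out of ten; the lower member stays the lower in 29 of 31 pairs that can be ranked; single reaction energies are shifted at least twice as much, 4.8 kcal/mol against 1.6 kcal/mol in the median; whether the continuum model is right in itself, these counts do not say.

The rule, applied to this pair, misses by 0.5 kcal/mol, within the 2.8 kcal/mol allowed; the cyanomethyl member stays the lower member, in the gas phase and in the conductor-like model of acetonitrile.

How often such an estimate holds was counted on some computed cases of the class; for further cases it may hold less often.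

With the geometries unchanged, a better level, ωB97M-V/def2-TZVP, gives gas-phase reaction energies of -42.8 kcal/mol for the cyanomethyl member and -35.9 kcal/mol for the methyl member.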